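A phenyl group and a cyano group stand on or next to the reacting atoms in `c1ccc([C:4]2=[CH:8]CC[CH:9]=[CH:3]2)cc1.N#C[C:7]#[CH:6]>>N#C[C:7]1=[CH:6][C@@H:9]2CC[C@H:8]1[C:4](c1ccccc1)=[CH:3]2`. As drawn, from left to right, this step is a Diels-Alder reaction with an alkyne as the dienophile.

What is each molecule on the left? The diene `[CH:9]1=[CH:3][C:4](c2ccccc2)=[CH:8]CC1` is a ring of six carbons. Its two double bonds, C4-C8 and C9-C3, are joined through the single bond C3-C4, and two methylene groups link C8 to C9. The dienophile `[CH:6]#[C:7]C#N` is an open chain with the triple bond C6-C7.

Which groups sit at the atoms that bond? C8 and C9 each bear one hydrogen and a methylene group. The neighbour of C8 in the diene is C4, an inner carbon that bears the phenyl group; the neighbour of C9 is C3, which bears a hydrogen. On the alkyne, C7 bears the cyano group and C6 a hydrogen.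

Which bonds are new on the right? Two bonds form: C9-C6 and C8-C7.

What becomes of the old multiple bonds? No bond breaks outright. C4-C8 drops to a single bond, and C9-C3 drops to a single bond. C3-C4 rises to a double bond. C6-C7, triple on the left, is a double bond on the right.

What is the molecule on the right? The product `N#C[C:7]1=[CH:6][C@H:9]2[CH:3]=[C:4](c3ccccc3)[C@@H:8]1CC2` is bicyclic, with C8 and C9 as its bridgehead carbons. Three bridges of two atoms each link them: C7 and C6, C4 and C3, and the two methylene groups. C8 and C9 are drawn as stereocentres.

The comparison is of electronic energies in the gas phase; by reaction energy is meant the difference between the separate, relaxed molecules of the two sides; only the level of the energy changes: the geometries are those of B3LYP-D3(BJ)/def2-SVP. This step's reaction energy is -48.1 kcal/mol at B3LYP/def2-SVP and -56.5 kcal/mol at B3LYP-D3(BJ)/def2-SVP; that is a shift of -8.4 kcal/mol. Among the 121 steps counted for this class, the shift has a median of -8.6 kcal/mol, eight of ten from -10.8 kcal/mol to -6.9 kcal/mol; this step, one of those counted, lies inside that span. For a further step of this class, take 8.6 kcal/mol off its reaction energy at B3LYP/def2-SVP to estimate the one at B3LYP-D3(BJ)/def2-SVP, usually to within 2.2 kcal/mol (how far the span above reaches from its median); such a margin covers the move from one level to the other and says nothing of the error left at the second. Applied to this step, the rule turns -48.1 kcal/mol into -56.7 kcal/mol (less 8.6 kcal/mol); the calculation at B3LYP-D3(BJ)/def2-SVP has -56.5 kcal/mol, 0.2 kcal/mol away, inside the margin.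

How often such an estimate holds was counted on some computed cases of the class; for further cases it may hold less often.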